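I start from the ring in which the bonds change, and I need the drawing for it: `[CH2:5]=[N+:6]=[N-:3].CSC1=CC(=O)[CH:7]=[CH:1]C1=O>>CSC1=CC(=O)[C@H:7]2[CH2:5][N:6]=[N:3][C@H:1]2C1=O`. Five reacting atoms make that ring: C5, N6, N3, C1 and C7. C5 is the carbon end of the diazo compound, and N3 is its terminal nitrogen. C7 and C1 are the two carbons of the ring double bond that carries no methylthio group. So two bonds form: C5-C7 is one new bond, N3-C1 the other. C7-C1 drops to a single bond. C5-N6 drops to a single bond too. The step drawn here, read from left to right, is a 1,3-dipolar cycloaddition of a diazo compound to an alkene.

Now the open questions. How high is the barrier at this saddle point? Which kind of energy do I quote it in, and at which level? I fix the convention now. The level is ωB97M-V/def2-TZVP//B3LYP-D3(BJ)/def2-SVP in the gas phase, the energies are given in electronic energy and a barrier is counted from the separated molecules, unless something else is named. The climb comes out as an 8.3 kcal/mol barrier in electronic energy above the separated molecules at ωB97M-V/def2-TZVP//B3LYP-D3(BJ)/def2-SVP in the gas phase.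

I keep the same saddle point and change only the kind of energy. Zero-point energy is the vibrational energy that a molecule keeps even in its lowest state. With that term I get a 10.1 kcal/mol barrier in electronic energy with zero-point energy above the separated molecules at ωB97M-V/def2-TZVP//B3LYP-D3(BJ)/def2-SVP in the gas phase. Enthalpy comes next, and I write down a 9.3 kcal/mol barrier in enthalpy above the separated molecules at ωB97M-V/def2-TZVP//B3LYP-D3(BJ)/def2-SVP in the gas phase. Then free energy, in its harmonic form: the calculation has a 21.7 kcal/mol barrier in free energy (harmonic, 1 atm) above the separated molecules at ωB97M-V/def2-TZVP//B3LYP-D3(BJ)/def2-SVP in the gas phase. Now the low modes get Grimme's treatment, and I note a 22.2 kcal/mol barrier in free energy (low modes after Grimme, 1 atm) above the separated molecules at ωB97M-V/def2-TZVP//B3LYP-D3(BJ)/def2-SVP in the gas phase. Next is the standard state. The harmonic treatment gives a 19.8 kcal/mol barrier in free energy (harmonic, 1 M) above the separated molecules at ωB97M-V/def2-TZVP//B3LYP-D3(BJ)/def2-SVP in the gas phase. Grimme's treatment gives a 20.4 kcal/mol barrier in free energy (low modes after Grimme, 1 M) above the separated molecules at ωB97M-V/def2-TZVP//B3LYP-D3(BJ)/def2-SVP in the gas phase.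

I count two of these switches once more at the level of the geometry. At B3LYP-D3(BJ)/def2-SVP in the gas phase, electronic energy with zero-point energy in place of electronic energy raises the barrier, counted from the separated molecules, by 1.8 kcal/mol. At B3LYP-D3(BJ)/def2-SVP in the gas phase, free energy (low modes after Grimme, 1 M) in place of electronic energy raises the barrier, counted from the separated molecules, by 12.1 kcal/mol.

Now I hold the geometries and change the level. One set of structures, the saddle point and the minima on both sides as optimised at B3LYP-D3(BJ)/def2-SVP, gives a barrier in electronic energy above the separated molecules in the gas phase of 5.0 kcal/mol at B3LYP-D3(BJ)/def2-SVP, 7.0 kcal/mol at B3LYP-D3(BJ)/def2-TZVP, 7.8 kcal/mol at ωB97X-D/6-311+G(d,p) and 8.3 kcal/mol at ωB97M-V/def2-TZVP. I write each shift down against the reference. With B3LYP-D3(BJ)/def2-SVP as the reference, B3LYP-D3(BJ)/def2-TZVP//B3LYP-D3(BJ)/def2-SVP gives a barrier, counted from the separated molecules, that is 2.0 kcal/mol higher, in electronic energy in the gas phase. With B3LYP-D3(BJ)/def2-SVP as the reference, ωB97X-D/6-311+G(d,p)//B3LYP-D3(BJ)/def2-SVP gives a barrier, counted from the separated molecules, that is 2.8 kcal/mol higher, in electronic energy in the gas phase.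

Last question: where does the step lead? It ends in the ring-fused product `CSC1=CC(=O)[C@H]2CN=N[C@H]2C1=O`. I note a reaction energy that comes to -20.6 kcal/mol in electronic energy between the minima at the two ends of the path at B3LYP-D3(BJ)/def2-SVP in the gas phase. The calculation finds a reaction energy that comes to -28.6 kcal/mol in electronic energy between the minima at the two ends of the path at ωB97M-V/def2-TZVP//B3LYP-D3(BJ)/def2-SVP in the gas phase.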